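Here is the step on the board, labels and all: `c1(c(F)cccc1)[C:9](=O)/[CH:1]=[CH:5]/CCc1ccccc1.C[S-:4]>>Fc1c(cccc1)/[C:9]([O-])=[CH:1]\[C@H:5]([S:4]C)CCc1ccccc1`.

The forecaster reasoned that the soft sulfur of the methanethiolate should attack C5 and push charge through C1 and C9 onto the carbonyl oxygen. The forecaster had the structures, the bonds that change, the method and what was asked, and no number. The forecaster pictured the bare thiolate bound to the substrate through ion-dipole contacts and weak contacts with polarised hydrogens. It reasoned that this bound pair should be quite stable; it expected the barrier to be the cost of reorganising charge and not the cost of bringing the partners together. The forecaster thought the ortho-fluorophenyl group on C9 would help by withdrawing charge and making the carbonyl a better acceptor, though twisting of the ring should limit its conjugation. It expected the alkyl chain on C5 to make that carbon a little less electrophilic. The forecaster concluded that loss of conjugation in the enone and pyramidalisation at C5 would be the main costs of the barrier. The forecaster reasoned that the large size of sulfur should place the transition state moderately early. It expected C5-S4 there to be clearly longer than a finished bond and well inside the contact distance of the bound pair.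

Now we turn to the calculation on this one step. The reaction is a conjugate addition of a thiolate to an unsaturated carbonyl compound. Structures and energies were taken from OrbMol v2, which is a neural network potential. The potential was built to copy ωB97M-V/def2-TZVPD. Energies and geometries both carry a correction from a small network trained on like steps at the potential's target DFT level. Numbers mean gas-phase electronic energy, measured from the two partners' complex.

How high is the climb? The substrate and the methanethiolate face a barrier of 2.3 kcal/mol, and the blind forecast of 7.0 kcal/mol for the barrier was 4.7 kcal/mol too high. Next on the board comes an energy change of -7.0 kcal/mol, between the minima at either end. Only one starting arrangement and conformer of the partners was followed.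

How far have the bonds come at the saddle point? GFN2-xTB provided both the charges and the Wiberg bond orders. We write down a C5-S4 bond order of 0.31 at the transition state, then a C1-C5 bond order of 1.57 and a C9-C1 bond order of 1.20. Between the two partners, the methanethiolate has given up electron density at the saddle point, and the substrate has taken up electron density at the saddle point.

The remaining question is the length of the new bond. In the calculation we find a C5-S4 distance of 1.87 Å at the path's end. Then comes C5-S4 measuring 2.60 Å at the transition state, and the guess of 2.45 Å for C5-S4 ended up 0.15 Å too short. One barrier of the step, forward or back, is near the method's error. The saddle point lies below the separated partners.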